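Look at the five-membered ring in `CN1[CH2:1][CH:9]=[C:4](c2cccc([N+](=O)[O-])c2)[CH2:5]1` and ask what sits on each reacting atom. C1 and C5 are both ring carbons bonded to the ring nitrogen, and that nitrogen carries a methyl group. C1 bears H1 and one further hydrogen, and C5 bears H5 and one further hydrogen. C9 is the neighbour of C1 and bears one hydrogen. C4 is the neighbour of C5 and carries the aryl group, a benzene ring with a nitro group meta to the point of attachment. The one double bond of the ring joins C9 and C4.

Now compare the two sides of the arrow. What has to change to reach `Cn1[cH:1][cH:9][c:4](-c2cccc([N+](=O)[O-])c2)[cH:5]1` and `[H][H]`? H1 and H5 start on two different carbons and end up bonded to each other, so H1-C1 and C5-H5 break, and H1-H5 forms. In the ring, C1-C9 rises to a double bond, C4-C5 rises to a double bond, and C9-C4 drops to a single bond. The methyl group and the aryl group stay as drawn, and you will find neither of them on the list of changing bonds.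

The step drawn here, read from left to right, is a loss of dihydrogen from a five-membered ring (a 1,4-elimination across the ring).

So what is open? How high is the barrier? Where along the path does the transition state lie? Do H1-C1 and C5-H5 change one after the other, or both at once? And what energy separates the two ends of the step?

We need two conventions for the walk along the path. Bond orders are Wiberg bond orders in the IAO basis and charges are IAO charges. What follows is electronic energy at B3LYP-D3(BJ)/def2-SVP in the gas phase wherever nothing else is named, with each barrier counted from the minimum at the reactant end of the path.

Where is the saddle point, then? The transition state comes at 36% of the stretch of the path in which the bonds change, and judged by how far the bond changes have come, the transition state is central. And how high is it? The climb comes out as a barrier of 45.6 kcal/mol in electronic energy above the minimum at the reactant end of the path at B3LYP-D3(BJ)/def2-SVP in the gas phase. Next to that figure the calculation places a barrier of 47.8 kcal/mol in electronic energy above the minimum at the reactant end of the path at ωB97M-V/def2-TZVP//B3LYP-D3(BJ)/def2-SVP in the gas phase.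

Now take the question of sequence. Do the two breaking bonds take turns? Along the path H1-C1 and C5-H5 change together. What about the saddle point itself? H1-C1 and C5-H5 are about equally far along at the transition state. Where does each of the two pass the midpoint of its change? H1-C1 reaches half of its change at 36% of the stretch of the path in which the bonds change, and C5-H5 reaches half of its change at 37% of that stretch. And the bond that forms? H1-H5 reaches half of its change at 41% of that stretch.

Go on along the path and look at the three bonds around the two departing hydrogens, H1-H5, H1-C1 and C5-H5. At 49% of the stretch of the path in which the bonds change the electronic energy at B3LYP-D3(BJ)/def2-SVP in the gas phase is 40.9 kcal/mol above the minimum at the reactant end of the path, with H1-H5 at 0.91 Å (bond order 0.64), H1-C1 at 1.66 Å (0.26), C5-H5 at 1.63 Å (0.27).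

Move on once more and keep your eye on the same three bonds, this time near the far edge of the stretch in which they change. At 99% of that stretch the energy is 14.1 kcal/mol, with H1-H5 at 0.77 Å (bond order 0.93), H1-C1 at 2.15 Å (0.04), C5-H5 at 2.13 Å (0.04). At 99% of that stretch the path is not yet at its end: the energy there lies 11.8 kcal/mol above the minimum at the product end of the path. The calculation gives the step a 2.3 kcal/mol reaction energy in electronic energy between the minima at the two ends of the path at B3LYP-D3(BJ)/def2-SVP in the gas phase.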